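What could the forecaster see, and what was hidden from it? It saw the two drawn molecules, the list of bonds that change, and the method to be used. It saw no energy, no length and no bond order. The drawing itself is plain enough: partner A is `Br[c:3]1[cH:2][cH:1]o[cH:6]1`, which bears C1, C2, C3 and C6, and partner B is `[CH2:8]=[C:5](Cl)C(=O)OC`, which bears C5 and C8. The whole change reads `Br[c:3]1[cH:2][cH:1]o[cH:6]1.COC(=O)[C:5](Cl)=[CH2:8]>>COC(=O)[C@@:5]1(Cl)[C@@H:1]2O[C@@H:6]([C:3](Br)=[CH:2]2)[CH2:8]1`. C1-C5 forms and C6-C8 forms. The reacting atoms make a ring of six atoms at the transition state, in the endo arrangement, with the ester carbonyl group s-cis to the C5-C8 double bond. C3 bears the bromine, C5 bears both the chlorine and the ester group, and C8 is a methylene end.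

From there the forecaster reasoned toward four guesses. It reasoned that the chlorine and the ester group on C5 would pull electron density away and leave C8 the more electrophilic site. The bond to the methylene end was therefore expected to be the shorter of the two new bonds at the saddle point. The bond to the substituted carbon was expected to stay considerably longer. For the barrier, the forecaster argued that two withdrawing groups on one partner should make the climb moderately low, but that the five-membered ring would have to give up part of its special stability, which should keep the climb from being very low. The forecaster thought the reaction would release only a mild amount of energy and that the ring would be only partly deformed while the new bonds were still long. On those grounds it expected an early transition state.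

What has to be known at the start is the geometry of the saddle point. The optimised structure has C1-C5 at 2.48 Å at the transition state. On this length, the forecast of 2.55 Å for C1-C5 is 0.07 Å longer than the calculated value and counts as a hit. And the other new bond? The same structure shows C6-C8 at 1.89 Å. The forecast of 2.12 Å for C6-C8 is 0.23 Å longer than the calculated value.

How high is the saddle point? A convention is needed before any energy can be read: energies are given in electronic energy at B3LYP-D3(BJ)/def2-TZVP//B3LYP-D3(BJ)/def2-SVP in the gas phase, unless something else is named, and a barrier is counted from the separated molecules. The choice of method matters to the answer: keeping the structures of the saddle point and of the minima on both sides as B3LYP-D3(BJ)/def2-SVP gave them, the barrier in electronic energy above the separated molecules in the gas phase is 12.1 kcal/mol at B3LYP-D3(BJ)/def2-SVP, 13.7 kcal/mol at M06-2X/6-31G(d), 17.0 kcal/mol at M06-2X/def2-TZVP, 17.0 kcal/mol at ωB97M-V/def2-TZVP and 15.8 kcal/mol at B3LYP-D3(BJ)/def2-TZVP. For the height of the climb, the blind forecast of 15.5 kcal/mol for the barrier in electronic energy above the separated molecules at B3LYP-D3(BJ)/def2-TZVP//B3LYP-D3(BJ)/def2-SVP in the gas phase lies 0.3 kcal/mol under the calculated value and counts as a hit.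

The remaining question is where along the path the saddle point lies, and lengths alone do not say how far a bond has come. A definition is needed: by bond order is meant the Wiberg bond order in the IAO basis, by charge the IAO charge, at B3LYP-D3(BJ)/def2-SVP. Bond by bond, C1-C5 stands at 26% of its change in bond order at the transition state, while C6-C8 stands at 59% of its change in bond order. Over both, the two forming bonds have made 42% of their change in bond order on average. As to the position of the saddle point, the blind forecast that the transition state would be early does not hold: the transition state is central.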